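As a synthetic chemist I start with the drawing, and the step as drawn is `CN1CCN(C(=O)c2ccc(Nc3nc(N[C@@H]4CCCN(C(=O)[CH:4]=[CH2:6])C4)c4nc[nH]c4n3)cc2)CC1.C[N:1](C)[CH2:8]>>CN1CCN(C(=O)c2ccc(Nc3nc(N[C@@H]4CCCN(C(=O)[CH:4][CH2:6][CH2:8][N:1](C)C)C4)c4nc[nH]c4n3)cc2)CC1`. C6 is the bare methylene end of the alkene in the substrate, with two hydrogens on it. C4, its neighbour, carries one hydrogen and the carbonyl group of an amide. The amide nitrogen belongs to a ring, and that ring holds the rest of the substrate. On the other side, C8 is the radical carbon of the dimethylaminomethyl radical, with two hydrogens, and right beside it stands N1 with its two methyl groups. Comparing the two sides, C6-C8 forms, C6-C4 drops to a single bond, and the product carries its radical centre on C4, next to the carbonyl group. A neural network potential, OrbMol v2, did the calculation.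

As drawn, the step is an addition of a carbon radical to the methylene end of an alkene that bears a carbonyl group.

How high is the barrier to making that new bond? Is it one number at all? Which kind of energy do I quote, and from where do I count?

To get a figure on the page, read electronic energy, gas phase, counted from the separated molecules, save where noted. The step has a barrier of -7.1 kcal/mol, in electronic energy, above the separated molecules. Only one starting conformer was followed. For this class the separated reactants are raised by four tenths of a kcal/mol to match DFT.

Now I swap the bare electronic energy for the quantity a chemist usually wants. Making that swap, free energy (Grimme, 1 atm) in place of electronic energy raises the barrier, counted from the separated molecules, by 16.1 kcal/mol. The saddle point then stands at a barrier of 9.0 kcal/mol, in free energy (Grimme, 1 atm), above the separated molecules.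

A free energy also carries a choice of its own. For dissolved species, the standard state is the agreed concentration, the same for every species, at which a free energy is quoted. With the molar choice, free energy (Grimme, 1 M) in place of electronic energy raises the barrier, counted from the separated molecules, by 14.2 kcal/mol. That choice gives a barrier of 7.1 kcal/mol, in free energy (Grimme, 1 M), above the separated molecules.

Then there is the question of where the count begins. Two partners that must meet offer two candidates: the molecules apart, or the two bound to one another. The second candidate gives a barrier of 4.0 kcal/mol, in free energy (Grimme, 1 atm), above the complex of the two partners. Counted from the complex of the two partners the barrier in electronic energy is 9.0 kcal/mol higher than counted from the separated molecules. That second count then gives a barrier of 1.9 kcal/mol, in electronic energy, above the complex of the two partners. The minus sign means that the saddle point lies below the separated molecules, which first bind to the complex.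

What remains is the product, with C6-C8 formed and the radical centre on C4. The step has a -17.8 kcal/mol reaction energy, in electronic energy, between the minima at the two ends of the path. The potential imitates ωB97M-V/def2-TZVPD.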